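`C[C:6](C)=[O+:4][O-:2].Fc1ccccc1C[SH:1]`

Two methyl groups sit on C6 of the carbonyl oxide `C[C:6](C)=[O+:4][O-:2]`, and a methylene group sits on S1 of the thiol `Fc1ccccc1C[SH:1]`, linking it to a benzene ring whose fluorine stands on the ring carbon adjacent to the one bearing that methylene. The product as drawn is `C[C:6](C)([O:4][OH:2])[S:1]Cc1ccccc1F`.

The step drawn here, read from left to right, is an addition of the S-H bond of a single thiol molecule across a carbonyl oxide, computed in the gas phase.

The carbonyl oxide is a neutral molecule with two formal charges: C6 is double-bonded to O4, O4 carries the positive charge, and O2, joined to O4 alone, carries the negative charge. In the thiol, S1 has two neighbours, the methylene carbon and H1. The product is one neutral molecule with no formal charges, and it contains all the atoms of both reactants. Two bonds are new on the product side, C6-S1 and O2-H1. S1-H1 is gone: H1 passes from S1 to O2. C6-O4 drops to a single bond. C6 now has four neighbours: the two methyl groups, O4 and S1. The neighbours of S1 are C6 and the methylene carbon, and O2 ends the oxygen chain as a hydroxyl oxygen bearing H1.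

The two levels differ in how the energy is computed, not in the structures: the geometries are those of B3LYP-D3(BJ)/def2-SVP; the comparison is of electronic energies in the gas phase; a reaction energy is the difference between the separate, relaxed molecules of the two sides. The reaction energy of this step is -44.9 kcal/mol at M06-2X/def2-TZVP, -43.8 kcal/mol at ωB97M-V/def2-TZVP; the shift is +1.1 kcal/mol. For this class (92 counted steps), the shift has a median of +0.9 kcal/mol, eight of ten from +0.7 kcal/mol to +1.2 kcal/mol; this step is among those counted and lies inside that span. With a further step of this class in hand, the reaction energy at ωB97M-V/def2-TZVP is estimated as the one at M06-2X/def2-TZVP plus 0.9 kcal/mol; 0.3 kcal/mol is the margin, that span's farthest reach from its median; that margin is on the change of level alone. This step by the rule: -44.9 kcal/mol plus 0.9 kcal/mol comes to -44.0 kcal/mol, against -43.8 kcal/mol at ωB97M-V/def2-TZVP; the difference, 0.2 kcal/mol, is inside the margin; taken over unchanged, the value at M06-2X/def2-TZVP would lie 1.1 kcal/mol from the one at ωB97M-V/def2-TZVP.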